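Start with the groups on and next to the reacting atoms in `N#CC[N:5]=[N+:1]=[N-:9].CC(=O)O[CH:7]=[C:6](C)C>>CC(=O)O[C@@H:7]1[N:5](CC#N)[N:1]=[N:9][C:6]1(C)C`. The step drawn here, read from left to right, is a 1,3-dipolar cycloaddition of an azide to an alkene. On the left stand two molecules. The azide is a chain of three nitrogens, N5, N1 and N9, with a formal plus charge on the middle atom N1 and a formal minus charge on the end atom N9. N5 carries a methylene group, and that methylene carries a cyano group. In the alkene, a double bond joins C7 and C6. C7 carries one hydrogen and an acetoxy group, bound through its oxygen, while C6 carries two methyl groups and no hydrogen. On the right stands one neutral molecule, a five-membered ring of three nitrogens and two carbons, which reads C7, N5, N1, N9, C6 around the ring. N5-C7 is a new bond: the azide end with the methylene joins the alkene carbon with the oxygen. N9-C6 is a new bond: the bare azide end joins the carbon with the two methyl groups. N5-N1 drops to a single bond, and C7-C6 drops to a single bond. The formal charges on N1 and N9 are gone. C7 is drawn as a stereocentre in the product. No atom is lost: the ring product holds every atom of the azide and the alkene. The energies are electronic, in the gas phase; a reaction energy is the difference between the separate, relaxed molecules of the two sides; one set of geometries, optimised at B3LYP-D3(BJ)/def2-SVP, serves both levels. This step's reaction energy reads -26.3 kcal/mol at B3LYP/def2-SVP and -36.3 kcal/mol at B3LYP-D3(BJ)/def2-SVP: a shift of -10.0 kcal/mol. Within the class, over 636 counted steps, the same change of level shifts the reaction energy by -7.5 kcal/mol in the median, by -9.2 kcal/mol to -6.0 kcal/mol in eight of ten; among those counted, this step lies under that span. Given a further step of the class, its reaction energy at B3LYP/def2-SVP less 7.5 kcal/mol stands for the one at B3LYP-D3(BJ)/def2-SVP, allowing 1.7 kcal/mol, that span's farthest reach from its median; the margin tells how well the one level can stand in for the other in this class, not how accurate either is. Applied to this step, the rule turns -26.3 kcal/mol into -33.8 kcal/mol (less 7.5 kcal/mol); at B3LYP-D3(BJ)/def2-SVP the calculation gives -36.3 kcal/mol; the difference, 2.5 kcal/mol, is outside the margin.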